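`C[C:5](C)=[S+:2][O-:3].C[C:1]#[C:9]c1ccc(Cl)cc1`

Two methyl groups sit on C5, one methyl group sits on C1, and a para-chlorophenyl group sits on C9 in the step `C[C:5](C)=[S+:2][O-:3].C[C:1]#[C:9]c1ccc(Cl)cc1>>C[C:5]1(C)[S:2][O:3][C:1](C)=[C:9]1c1ccc(Cl)cc1`. The step drawn here, read from left to right, is a 1,3-dipolar cycloaddition of a sulfine (a thiocarbonyl oxide) to an alkyne. The sulfine `C[C:5](C)=[S+:2][O-:3]` has a double bond between C5 and S2 and a single bond between S2 and O3, with a formal positive charge on S2 and a formal negative charge on O3. The alkyne `C[C:1]#[C:9]c1ccc(Cl)cc1` is internal: C1 and C9 share a triple bond, neither carries hydrogen, and the chlorine atom stands on the phenyl ring opposite the carbon bonded to C9. The product `C[C:1]1=[C:9](c2ccc(Cl)cc2)[C:5](C)(C)[S:2][O:3]1` is a single five-membered ring with sulfur and oxygen as neighbours, and it carries no formal charge. Two bonds form: C5-C9 joins the sulfine carbon to the alkyne carbon that bears the aryl group, and O3-C1 joins the oxygen to the alkyne carbon that bears the methyl group. The product side has lost the carbon-sulfur double bond and the alkyne triple bond: C5-S2 drops to a single bond, and C9-C1 drops to a double bond. No pair of atoms bonded in the reactants ends up unbonded in the product. The geometries come from B3LYP-D3(BJ)/def2-SVP and stay the same at both levels; reaction energies are differences between the separate, relaxed molecules of the two sides; all energies are electronic energies in the gas phase. This step's reaction energy reads -55.7 kcal/mol at B3LYP-D3(BJ)/def2-SVP and -38.0 kcal/mol at B3LYP-D3(BJ)/def2-TZVP: a shift of +17.7 kcal/mol. For this class (679 counted steps), the median shift is +19.0 kcal/mol and eight of ten fall between +17.7 kcal/mol and +20.7 kcal/mol; among those counted, this step lies at the lower end of that span. As to a further step of the class, its reaction energy at B3LYP-D3(BJ)/def2-SVP plus 19.0 kcal/mol stands for the one at B3LYP-D3(BJ)/def2-TZVP, give or take 1.7 kcal/mol, as far as that span reaches from the median; the margin tells how well the one level can stand in for the other in this class, not how accurate either is. On this step: -55.7 kcal/mol plus 19.0 kcal/mol gives -36.7 kcal/mol; the calculation at B3LYP-D3(BJ)/def2-TZVP has -38.0 kcal/mol; the difference, 1.3 kcal/mol, is inside the margin.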